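How high is the barrier of the step `N[NH:9][CH:8]=O.[H]/N=[CH:6]\N>>[H]/N=[C:6](\N)[CH:8]=O.N[NH2:9]`, level by level, and what does each change of level do to it?

The bonds to make are C8-C6 and N9-H6; the bonds to break are C6-H6 and N9-C8. Two bonds form and two break. Read off the drawn structures, C8 is the formyl carbon, bonded to N9 on the left of the arrow and to C6 on the right. N9 also carries an amino nitrogen, which stays on it. C6 carries H6 and two nitrogens, one doubly bonded and one singly bonded, and it keeps both nitrogens. The formyl group therefore passes from N9 to C6, and H6 passes from C6 to N9: the two trade places. At the saddle point C6, C8, N9 and H6 make up a ring of four atoms.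

The saddle point and the minima on both sides were optimised at B3LYP-D3(BJ)/def2-SVP, the geometry's own level, and every other level is a single point on those geometries. What does the dispersion term do to the barrier? What does going from the geometry's own level to each of the other levels do to it? How high does the barrier then stand at each level, and what reaction energy goes with each?

For every number that comes, barriers are counted from the separated molecules; unless something else is named they are given in electronic energy, in the gas phase, at B3LYP-D3(BJ)/def2-SVP. The dispersion term within the geometry's own level comes first. At B3LYP-D3(BJ)/def2-SVP, in electronic energy, the D3(BJ) dispersion term lowers the barrier, counted from the separated molecules, by 4.9 kcal/mol. The next two levels each carry a functional and a basis set of their own. Going from B3LYP-D3(BJ)/def2-SVP to M06-2X/def2-TZVP//B3LYP-D3(BJ)/def2-SVP, in electronic energy in the gas phase, raises the barrier, counted from the separated molecules, by 4.7 kcal/mol. The remaining shift belongs to the other functional on that basis set. Going from B3LYP-D3(BJ)/def2-SVP to ωB97M-V/def2-TZVP//B3LYP-D3(BJ)/def2-SVP, in electronic energy in the gas phase, raises the barrier, counted from the separated molecules, by 3.6 kcal/mol.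

What height does the barrier itself have, with the levels in that order? With the saddle point and the minima on both sides kept as optimised at B3LYP-D3(BJ)/def2-SVP, the barrier in electronic energy above the separated molecules in the gas phase comes to 62.4 kcal/mol at B3LYP-D3(BJ)/def2-SVP, 67.2 kcal/mol at B3LYP/def2-SVP, 67.1 kcal/mol at M06-2X/def2-TZVP and 65.9 kcal/mol at ωB97M-V/def2-TZVP.

The reaction energies remain, in the same order, for the pair `[H]/N=C(\N)C=O` and `NN` against the pair `NNC=O` and `[H]/N=C\N`. The geometry's own level has a reaction energy in electronic energy between the separate, relaxed molecules of the two sides at B3LYP-D3(BJ)/def2-SVP in the gas phase that comes to 16.0 kcal/mol. Next comes a reaction energy in electronic energy between the separate, relaxed molecules of the two sides at B3LYP/def2-SVP//B3LYP-D3(BJ)/def2-SVP in the gas phase that comes to 16.3 kcal/mol. After it stands a reaction energy in electronic energy between the separate, relaxed molecules of the two sides at M06-2X/def2-TZVP//B3LYP-D3(BJ)/def2-SVP in the gas phase that comes to 13.8 kcal/mol. The series ends with a reaction energy in electronic energy between the separate, relaxed molecules of the two sides at ωB97M-V/def2-TZVP//B3LYP-D3(BJ)/def2-SVP in the gas phase that comes to 13.1 kcal/mol.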